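`FC(F)(F)O[C@H:7]1[CH2:11][C@H:2]2[CH:6]=[CH:8][C@@H:9]1[CH:5]=[CH:3]2`

C7 carries a trifluoromethoxy group, bound through its oxygen, and one hydrogen. Its neighbour C11 is a methylene carbon with no substituent. C11 is bonded to the bridgehead C2, and C7 is bonded to the bridgehead C9. Two further bridges leave these bridgeheads: C6 and C8 make up one, joined by a double bond, and C3 and C5 make up the other, also joined by a double bond. So three two-carbon bridges link C2 and C9, and the trifluoromethoxy group stands on the only saturated bridge.

What does the step do to this cage? It runs as `FC(F)(F)O[C@H:7]1[CH2:11][C@H:2]2[CH:6]=[CH:8][C@@H:9]1[CH:5]=[CH:3]2>>FC(F)(F)O[CH:7]=[CH2:11].[cH:2]1[cH:6][cH:8][cH:9][cH:5][cH:3]1`. One cage goes in and two molecules come out: trifluoromethyl vinyl ether, which holds C7 and C11, and benzene, whose ring is made of C2, C6, C8, C9, C5 and C3.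

Which bonds have to go? C2-C11 breaks and C9-C7 breaks. These are the two single bonds that tie the saturated bridge to the bridgeheads. C7-C11 rises to a double bond, so the bridge leaves as the vinyl group on the oxygen. No hydrogen changes its carbon in the step as drawn.

What becomes of the two unsaturated bridges? C2-C6, C2-C3, C8-C9 and C9-C5 gain double-bond character. C6-C8 and C5-C3, drawn as double bonds in the cage, give up double-bond character. All six are ring bonds of benzene in the product.

How high is the barrier to this cleavage?

No structure was relaxed in a solvent: each number there rests on single points at the gas-phase geometries and is set against the gas phase; energies are electronic, at B3LYP-D3(BJ)/def2-SVP, the barrier counted from the minimum at the reactant end of the path; 0.5 kcal/mol or less counts as about the same. In the calculation, the departure of the saturated bridge from the cage has a barrier of 32.7 kcal/mol in the gas phase. The saddle point links the cage on one side with the vinyl ether and benzene on the other.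

For acetonitrile, the conductor-like model raises the barrier by 0.1 kcal/mol; SMD raises it by 0.4 kcal/mol: both count as about the same as in the gas phase. The oxygen stays on C7 throughout the step as drawn. For toluene, the conductor-like model raises the barrier by 0.1 kcal/mol; SMD raises it by 0.5 kcal/mol: both count as about the same as in the gas phase. The trifluoromethyl group stays on that oxygen, and none of its atoms carries a label. Acetonitrile and toluene leave the barrier about where the other does, 0.0 kcal/mol apart, both in the conductor-like model.

What do the reacting carbons carry at the saddle point?

The charges are IAO charges. The labelled atoms are the eight carbons of the cage, C2, C3, C5, C6, C7, C8, C9 and C11: at them C2-C11 and C9-C7 break, C7-C11 rises to a double bond, C2-C6, C2-C3, C8-C9 and C9-C5 gain double-bond character, and C6-C8 and C5-C3 give up double-bond character. At the transition state the labelled atoms bear about as much charge, signs aside, as at the reactant end of the path. Take 100 steps computed alike whose labelled atoms bear about as much charge, signs aside, at the transition state: acetonitrile in the conductor-like model lowers the barrier in 51 of them, leaves it about the same in 33 and raises it in 16; this step is among the 33 with about the same barrier; in SMD acetonitrile leaves this step's barrier about the same. This step's gas-phase barrier is better taken from ωB97M-V/def2-TZVP, which on the same geometries gives 40.2 kcal/mol.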